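In `N#Cc1ccc([C:4]2=[C:3](C#N)[C@@H:1]3O[C@H:9]2[CH:7]=[CH:5]3)cc1>>N#Cc1ccc([C:4]#[C:3]C#N)cc1.o1[cH:9][cH:7][cH:5][cH:1]1` the bonds to be broken are C9-C4 and C1-C3, and the bonds to be made are additional bonds between atoms already joined, in C9-C7, C5-C1 and C3-C4. As drawn, from left to right, this step is a retro-Diels-Alder loss of an alkyne from a 7-oxanorbornadiene to a furan. The reactant is a bicycle with C1 and C9 as its bridgeheads, each bearing one hydrogen. Three bridges link these two atoms: the ring oxygen alone, the pair C3 and C4, and the pair C5 and C7. C1 is thus bonded to the oxygen, C3 and C5, and C9 to the oxygen, C4 and C7. The six carbons C1, C3, C4, C9, C7 and C5 form a six-membered carbocycle, and the oxygen closes two five-membered rings, one through C3 and C4, the other through C5 and C7. The double bond C3-C4 carries both substituents of the bicycle: a cyano group on C3 and a para-cyanophenyl group on C4, so neither of these atoms bears hydrogen. The double bond C7-C5 carries one hydrogen on each carbon. The drawing fixes C1 and C9 as stereocentres. Breaking C9-C4 and C1-C3 separates the bicycle into two molecules. In the ring that keeps the oxygen, C7-C5 drops to a single bond, while C9-C7 and C5-C1 each rise to a double bond, which gives the furan `[cH:5]1[cH:7][cH:9]o[cH:1]1`, a five-membered ring of the oxygen, C1, C5, C7 and C9. C3-C4 rises to a triple bond, which gives the alkyne `N#C[C:3]#[C:4]c1ccc(C#N)cc1`, with the cyano group on C3 and the para-cyanophenyl group on C4. B3LYP-D3(BJ)/def2-SVP, gas phase, for energies, geometries and harmonic frequencies alike; in this class one molecule passes through the saddle point, and both barriers count from the reactant at its lowest located minimum. Vibrations keep half a quantum each even at absolute zero: the zero-point energy; its change on the way to the saddle point goes into the barrier. In electronic energy 32.8 kcal/mol, with zero-point energy 30.4 kcal/mol: this reaction's correction comes to -2.4 kcal/mol. 196 reactions counted for the class: a median correction of -2.9 kcal/mol, four in five between -3.4 kcal/mol and -2.3 kcal/mol. A margin of 0.6 kcal/mol around the electronic barrier less 2.9 kcal/mol took in at least four in five of these reactions: keep it for a further reaction. What the median correction gives here, 29.9 kcal/mol, misses the computed 30.4 kcal/mol by 0.5 kcal/mol: inside the margin.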